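`C[C:8]#[N+:5][N-:2][C:9](C1CCCC1)=[CH2:4]`

At the reactant end of the path the molecule is an open chain of five atoms, C8, N5, N2, C9 and C4, and every bond stands as drawn on the left of the reaction. The step as drawn is `C[C:8]#[N+:5][N-:2][C:9](C1CCCC1)=[CH2:4]>>C[C:8]1=[N:5][N:2]=[C:9](C2CCCC2)[CH2:4]1`. The step drawn here, read from left to right, is a 1,5-electrocyclisation of an N-vinyl nitrile imine.

Read from the left, the chain carries a methyl group on C8. C8 is triply bonded to N5, which bears a formal positive charge. N5 is bonded to N2, which bears a formal negative charge, so the two formal charges stand on adjacent nitrogens. N2 is bonded to C9, and C9 carries the cyclopentyl group and a double bond to the methylene end, C4.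

One bond is drawn as new: C8-C4 forms, and it joins the two ends of the chain. The drawing shows other changes too. C9-C4 drops to a single bond, N2-C9 rises to a double bond, and C8-N5, triple on the left, is double on the right. The methyl group stays on C8 and the cyclopentyl group on C9. The molecule on the right holds a new five-membered ring with two adjacent nitrogens, and it bears no formal charge.

The drawing leaves open how high the way to that ring lies and where along the path the change takes place. What follows concerns this one molecule and this one path. For the energies, barriers are counted from the minimum at the reactant end of the path; unless something else is named they are given in electronic energy, in the gas phase, at B3LYP-D3(BJ)/def2-SVP. For the bonds, by bond order is meant the Wiberg bond order in the IAO basis.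

In the calculation, the atoms to watch are C8 and C4. 1% into the stretch of the path in which the bonds change, the electronic energy at B3LYP-D3(BJ)/def2-SVP in the gas phase stands at 13.1 kcal/mol above the minimum at the reactant end of the path; C8-C4 is 2.68 Å long (bond order 0.13).

Where does the transition state lie? The transition state lies at 29% of the stretch of the path in which the bonds change.

How high does it stand? The calculation gives a barrier of 17.9 kcal/mol in electronic energy above the minimum at the reactant end of the path at B3LYP-D3(BJ)/def2-SVP in the gas phase. Beside it stands a barrier of 14.7 kcal/mol in electronic energy above the minimum at the reactant end of the path at ωB97M-V/def2-TZVP//B3LYP-D3(BJ)/def2-SVP in the gas phase.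

How far has the bond change come at the transition state? Judged by how far the bond change has come at the transition state, 27% (under 40% early, over 60% late), the transition state is early; the per cent of the stretch says where it lies on the way, which is another measure. Along the path the bonds change in one stage.

At what point of the stretch is the new bond half changed? C8-C4 is half changed at 47% of the stretch of the path in which the bonds change.

C8 and C4 remain the atoms to watch. 99% into the stretch of the path in which the bonds change, the electronic energy at B3LYP-D3(BJ)/def2-SVP in the gas phase stands at 24.8 kcal/mol below the minimum at the reactant end of the path; C8-C4 is 1.65 Å long (bond order 0.96). At 99% of that stretch the path is not yet at its end: the energy there lies 14.8 kcal/mol above the minimum at the product end of the path. The step carries a reaction energy of -39.6 kcal/mol in electronic energy between the minima at the two ends of the path at B3LYP-D3(BJ)/def2-SVP in the gas phase. This step's reaction energy is better taken from ωB97M-V/def2-TZVP, which on the same geometries gives -50.6 kcal/mol.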